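The bonds to be made can be read from the drawing `C[C:3]#[N+:9][N-:2]c1ccc(F)cc1.c1csc([CH:6]=[O:7])c1>>C[C:3]1=[N:9][N:2](c2ccc(F)cc2)[C@@H:6](c2cccs2)[O:7]1`: C3-O7 and N2-C6. As drawn, from left to right, this step is a 1,3-dipolar cycloaddition of a nitrile imine to a carbonyl group.

The left side holds two molecules. In the first, `C[C:3]#[N+:9][N-:2]c1ccc(F)cc1`, C3 carries a methyl group and is drawn with a triple bond to N9. N9 bears the formal positive charge, and its neighbour N2 bears the formal negative charge and a phenyl ring with a fluorine para to N2. In the second, `[O:7]=[CH:6]c1cccs1`, C6 is an aldehyde carbon: it carries one hydrogen, a double bond to O7 and a thiophene ring, joined through the ring carbon next to sulfur.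

The right side holds one neutral molecule, `C[C:3]1=[N:9][N:2](c2ccc(F)cc2)[C@@H:6](c2cccs2)[O:7]1`, built on a five-membered ring of two carbons, two nitrogens and one oxygen. The ring runs from C3 to N9, N2, C6 and O7, and back to C3. C3-O7 joins the methyl-bearing carbon to the former carbonyl oxygen, and N2-C6 joins the aryl-bearing nitrogen to the former aldehyde carbon. No bond is lost outright. O7-C6 drops to a single bond, and C3-N9 stands as a double bond in the product. N2 has three neighbours on this side: N9, C6 and the fluorophenyl ring. C6 carries four different groups, namely hydrogen, the thiophene ring, O7 and N2, and the drawing gives it one configuration.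

Each reaction energy is taken between the separate, relaxed molecules of the two sides; the comparison is of electronic energies in the gas phase; both levels are run on one set of geometries, from B3LYP-D3(BJ)/def2-SVP. The reaction energy of this step is -52.4 kcal/mol at M06-2X/def2-TZVP, -56.2 kcal/mol at ωB97M-V/def2-TZVP: a shift of -3.8 kcal/mol. Over 80 counted steps of this class, the median shift is -2.0 kcal/mol, with eight of ten between -3.3 kcal/mol and -1.4 kcal/mol; among those counted, this step lies under that span. For a further step of this class, the class's rule gives that step's reaction energy at ωB97M-V/def2-TZVP as the one at M06-2X/def2-TZVP less 2.0 kcal/mol, usually to within 1.3 kcal/mol, as far as that span reaches from the median; such a margin covers the move from one level to the other and says nothing of the error left at the second; the margin, 1.3 kcal/mol, is more than half of the median's 2.0 kcal/mol: the rule tells which way the reaction energy shifts rather than by how much. Worked on this step, -52.4 kcal/mol less 2.0 kcal/mol makes -54.4 kcal/mol, where ωB97M-V/def2-TZVP gives -56.2 kcal/mol, a gap of 1.8 kcal/mol, outside the margin; the rule aside, 3.8 kcal/mol separates the value at M06-2X/def2-TZVP from the value at ωB97M-V/def2-TZVP.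

How often such an estimate holds was counted on some computed cases of the class; for further cases it may hold less often.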